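The bonds to be made and broken are named by the atom labels of the drawn step, `C[N:6]=[N+:5]=[N-:7].CC(=O)N(C)C[C:4]#[CH:8]>>CC(=O)N(C)C[c:4]1[n:7][n:5][n:6](C)[cH:8]1`. The step drawn here, read from left to right, is a 1,3-dipolar cycloaddition of an azide to an alkyne. N6-C8 and N7-C4 are the two new bonds on the product side. The azide is methyl azide, a chain of three nitrogen atoms: N6 carries the methyl group and is joined by a double bond to N5, which bears a formal positive charge, and N5 is joined by a double bond to the end atom N7, which bears a formal negative charge. The alkyne is an amide: its nitrogen carries a methyl group, an acetyl group and a methylene group, and that methylene group is attached to C4, the inner carbon of the triple bond C8-C4. C8 is the end carbon and carries a hydrogen. The product is one molecule, a triazole, whose five-membered ring runs C4, N7, N5, N6, C8 and back to C4. In that ring N6 bears the methyl group, C8 its hydrogen and C4 the methylene group of the amide side chain. N7 and N5 carry no substituent, and the formal charges of the azide are gone. No bond is broken outright in the drawing: N6-N5, N5-N7 and C8-C4 remain as ring bonds, and their drawn double and triple bonds are gone. Reaction energies are differences between the separate, relaxed molecules of the two sides; the two levels differ in how the energy is computed, not in the structures: the geometries are those of B3LYP-D3(BJ)/def2-SVP; all energies are electronic energies in the gas phase. This step's reaction energy is -79.4 kcal/mol at B3LYP-D3(BJ)/def2-SVP and -71.3 kcal/mol at B3LYP-D3(BJ)/def2-TZVP, a shift of +8.1 kcal/mol. Over 427 counted steps of this class, shifts run from +7.1 kcal/mol to +9.3 kcal/mol in eight cases of ten, with a median of +8.2 kcal/mol; among those counted, this step lies inside that span. Given a further step of the class, the estimate of the reaction energy at B3LYP-D3(BJ)/def2-TZVP is the value at B3LYP-D3(BJ)/def2-SVP plus 8.2 kcal/mol, usually to within 1.1 kcal/mol, that span's farthest reach from its median; the margin is on the shift between the two levels alone, not on how accurate either level is. Worked on this step, -79.4 kcal/mol plus 8.2 kcal/mol makes -71.2 kcal/mol; the value computed at B3LYP-D3(BJ)/def2-TZVP is -71.3 kcal/mol, 0.1 kcal/mol away, inside the margin.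

How often such an estimate holds was counted on some computed cases of the class; for further cases it may hold less often.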